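A barrier always belongs to some calculation: how far does the barrier of this step move from one kind of calculation to another, and what do I allow for on a next step of its kind?

Look at the reaction as drawn, and at what sits on its reacting atoms: `C/[N:8]=[CH:7]/C.[H]/[N:9]=[CH:1]\N>>C[N:8]1[CH:1](N)[NH:9][CH:7]1C`. What is called its class here: steps of two public data sets, computed anew, whose bonds form, break and change in order between the same elements and in the same pattern as this one's.

On one side stands `C/[CH:7]=[N:8]/C`, an imine. Its carbon, C7, bears a methyl group and a hydrogen, and its nitrogen, N8, bears a methyl group. On the other side stands `[H]/[N:9]=[CH:1]\N`, formamidine. Its doubly bonded carbon, C1, bears an amino group and a hydrogen, and its doubly bonded nitrogen, N9, bears a hydrogen. Each molecule brings one carbon-nitrogen double bond, C7-N8 in the one and C1-N9 in the other, and these four atoms are the reacting atoms. The amino nitrogen on C1 has no bond that changes.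

Now read across the two molecules: they meet head to tail, the carbon of each with the nitrogen of the other. Two bonds form, the new bond C7-N9 and the new bond N8-C1. C7-N8 drops to a single bond, and C1-N9 drops to a single bond. No atom leaves either molecule, and no hydrogen changes its place. At the saddle point the reacting atoms form a ring of four atoms.

The product, `C[CH:7]1[NH:9][CH:1](N)[N:8]1C`, holds a new four-membered ring in which nitrogen and carbon alternate, and it shows no double bond. C1 now bears three nitrogens, the amino nitrogen and the two ring nitrogens, and C7 bears the two ring nitrogens beside its methyl group.

Geometries from B3LYP-D3(BJ)/def2-SVP; on them electronic energies in the gas phase, barriers from the separated molecules. From M06-2X/def2-TZVP to ωB97M-V/def2-TZVP this step's barrier goes from 43.2 kcal/mol to 42.3 kcal/mol: by -0.9 kcal/mol. Of its class 31 steps are computed alike: for them that move has a median of -1.2 kcal/mol, and eight of ten lie between -1.6 kcal/mol and -0.9 kcal/mol: this step lies at the upper edge of that span. Add the class's median to a barrier at M06-2X/def2-TZVP: in eight of ten or more of these steps the sum lay within 0.4 kcal/mol of the barrier at ωB97M-V/def2-TZVP; on a next step of the class allow for as much. For this step the sum is 42.0 kcal/mol and the barrier at ωB97M-V/def2-TZVP 42.3 kcal/mol: 0.3 kcal/mol apart, within the allowance; taken as it is, the barrier at M06-2X/def2-TZVP misses that at ωB97M-V/def2-TZVP by 0.9 kcal/mol; this step is one of the 31 steps counted.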